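The groups on the reacting atoms come straight off the drawing: `CC(=O)[N-:4][N+:8](C)=[CH2:2].O=C[CH:6]=[CH2:9]>>CC(=O)[N:4]1[N:8](C)[CH2:2][CH2:9][C@H:6]1C=O`. The step drawn here, read from left to right, is a 1,3-dipolar cycloaddition of an azomethine imine to an alkene. The dipole is `[CH2:2]=[N+:8](C)[N-:4]C(C)=O`. N4 carries the negative formal charge and an acetyl group, and its neighbour N8 carries the positive formal charge and a methyl group. N8 is double-bonded to C2, a methylene end with only hydrogens on it. The alkene is `[CH2:9]=[CH:6]C=O`. C9 is its methylene end, again with only hydrogens, and C6 is the other alkene carbon, with a formyl group on it. The acetyl group on N4 and the formyl group on C6 therefore stand on the two atoms that become bonded to each other. The product side holds one molecule, `CC(=O)[N:4]1[C@H:6](C=O)[CH2:9][CH2:2][N:8]1C`, a five-membered ring with two nitrogens side by side. Two bonds form: C2-C9 joins the two methylene carbons, and N4-C6 joins the acetyl-bearing nitrogen to the formyl-bearing carbon. C2-N8 drops to a single bond, and C9-C6 drops to a single bond as well; neither pair of atoms comes apart. The formal charges on N4 and N8 are gone on the product side. C6 is drawn there as a stereocentre, in one configuration. For both reaction energies the reactant side's energy is taken off the product side's: a difference between the separate, relaxed molecules of the two sides; everything here is at B3LYP-D3(BJ)/def2-SVP in the gas phase, the geometries and harmonic frequencies too; throughout this class two molecules become one. For this step the calculation gives a reaction energy of -46.9 kcal/mol in electronic energy and of -42.2 kcal/mol with zero-point energy: its correction is +4.7 kcal/mol. Every vibration keeps some energy even at absolute zero, its zero-point energy; one molecule made from two has more vibrations than the two had together. Leaving the class aside and counting all 22,029 computed steps in which two molecules become one, none larger than 28 non-hydrogen atoms, the middle one of the corrections is +4.5 kcal/mol; four in five stay between +3.4 kcal/mol and +5.6 kcal/mol; without a class to go by, the estimate is the electronic reaction energy plus 4.5 kcal/mol, give or take 1.1 kcal/mol. That count is mostly of cycloadditions, though, and a whole class of any kind can lie outside its margin. Set apart as this class, 238 counted steps show a median correction of +4.7 kcal/mol, with +4.3 kcal/mol to +5.1 kcal/mol for four in five; this step's own correction lies inside that range. With the class known, add 4.7 kcal/mol to a further step's electronic reaction energy to get the one with zero-point energy, with a margin of 0.4 kcal/mol (how far that range reaches from its median); what the margin covers is the correction's spread, not the error of a reaction energy. On this step, by the count of molecules alone, -46.9 kcal/mol plus 4.5 kcal/mol gives -42.4 kcal/mol, 0.2 kcal/mol from the computed -42.2 kcal/mol: inside the count's margin of 1.1 kcal/mol. The class's rule on this step: -46.9 kcal/mol plus 4.7 kcal/mol gives -42.2 kcal/mol, which is the computed value to the tenth; on this step the class's rule is the closer of the two.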